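How far along its path does the saddle point lie in `O=C(C(F)(F)F)[C:1]1=[C:4](Cl)[C:6](=[O:7])[C:5](=[O:3])[O:10]1>>[O+:3]#[C-:5].O=C(C(F)(F)F)[C:1](=[O:10])[C:4](Cl)=[C:6]=[O:7]`, and where does that stand among steps of its kind?

Let us begin with the bonds. Two have to break, O10-C5 and C5-C6, and no bond has to form between atoms that were apart. As drawn, from left to right, this step is a loss of carbon monoxide from a furan-2,3-dione to an alpha-oxoketene.

Now go through the reactant atom by atom. The reactant `[O:3]=[C:5]1[O:10][C:1](C(=O)C(F)(F)F)=[C:4](Cl)[C:6]1=[O:7]` holds a five-membered ring made of C1, C4, C6, C5 and O10, and O10 is its one ring atom that is not carbon. O10 is joined to C1 and to C5. C5 stands between O10 and C6 and carries O3 as a carbonyl oxygen outside the ring. C6 is a second carbonyl carbon, carrying O7, and it is bonded to C5 on one side and to C4 on the other. C1 and C4 are joined by the double bond of the ring. Each end of that double bond bears a group: C4 bears a chlorine atom, and C1 bears a trifluoroacetyl group, a carbonyl carbon with a trifluoromethyl group on it. So the chlorine stands next to C6, and the trifluoroacetyl group stands next to O10.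

Next, follow the two breaks round the ring. Once O10-C5 and C5-C6 are broken, C5 departs with O3 still attached, and that pair is the carbon monoxide `[C-:5]#[O+:3]`, drawn with a triple bond between C5 and O3. The remaining atoms open into a chain, the alpha-oxoketene `[O:7]=[C:6]=[C:4](Cl)[C:1](=[O:10])C(=O)C(F)(F)F`. In that chain O10-C1 rises to a double bond, so C1 is now a ketone carbon. C4-C1 drops to a single bond. C6-C4 rises to a double bond, and C6 with O7 forms the ketene end. C4 keeps its chlorine atom and C1 keeps its trifluoroacetyl group. One molecule has become two, and the ring is gone. The path was followed from the saddle point down to both ends, and the two breaking bonds are the ones to watch along it.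

Energies are electronic, at B3LYP-D3(BJ)/def2-SVP in the gas phase, counted from the minimum at the reactant end of the path; how far a bond has come means the share made of its change in Wiberg bond order between the path's two ends. The step has a barrier of 30.4 kcal/mol and a reaction energy of +22.1 kcal/mol. At the saddle point O10-C5 measures 2.16 Å (bond order 0.19) and C5-C6 measures 2.03 Å (bond order 0.39). There the two breaking bonds have come 68% of their way on the mean; in its class, 158 steps computed alike, the median is 69% and eight of ten lie between 65% and 74%: this step lies inside that span. Halved at the median of their reaction energies, +18.8 kcal/mol, these steps show a median of 67% at the saddle points of the less uphill half and of 72% in the other half: in this class the bonds have come less far at the saddle points of the less uphill steps; this step is of the more uphill half. Three classes computed alike, in the order of their median reaction energies, each with that median and with the median of how far the bonds have come at its saddle points: a 1,3-dipolar cycloaddition of an azide to an alkyne, 145 steps: -66.6 kcal/mol, 22%; a loss of carbon dioxide from a beta-lactone ([2+2] cycloreversion to an alkene), 142 steps: -14.7 kcal/mol, 59%; this step's class, 158 steps: +18.8 kcal/mol, 69%. Over the steps of this step's class the bond in O10-C5's place is the further along at the saddle point in 78 of every 100, the one in C5-C6's place in 0; in 22 the two are level or no call can be made; in this step O10-C5 is the further along. A next step of this step's class has 5 points to allow for around the class's median: eight of ten or more of its steps keep within that; less far the less uphill that next step is. On the same geometries the more reliable ωB97M-V/def2-TZVP gives this step a reaction energy of +14.9 kcal/mol. At ωB97M-V/def2-TZVP the median reaction energy for this step's class would be about +12 kcal/mol in place of +18.8 kcal/mol.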